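`[N-:7]=[N+:1]=[O:6].CC(C)C[CH:8]=[CH2:4]>>CC(C)C[C@H:8]1[O:6][N:1]=[N:7][CH2:4]1`

`[N-:7]=[N+:1]=[O:6].C[Si](C)(C)O[CH:8]=[CH2:4]>>C[Si](C)(C)O[C@@H:8]1[O:6][N:1]=[N:7][CH2:4]1`

Read from left to right, both reactions drawn here are of one class: each is a 1,3-dipolar cycloaddition of nitrous oxide to an alkene.

Nitrous oxide is the partner in both the isobutyl member and the trimethylsiloxy member: a chain of three atoms, N7, N1 and O6, with a formal positive charge on the central N1 and a formal negative charge on the terminal N7. The second partner in each is a terminal alkene with the double bond C8-C4, where C4 is an unsubstituted methylene end and C8 carries one hydrogen and one group. Two bonds form in each reaction: O6-C8 and N7-C4. No bond breaks as drawn. O6-N1 drops to a single bond, and C8-C4 drops to a single bond. The one change between the members is the group on C8. In the isobutyl member it is an isobutyl group, attached to C8 through its methylene carbon; in the trimethylsiloxy member it is a trimethylsiloxy group, attached through oxygen, with silicon bearing three methyl groups. In both, the group sits directly on an atom that gains a bond. Each product is a neutral five-membered ring of C8, O6, N1, N7 and C4, with a double bond between N1 and N7 and the group still on C8. In the product of the trimethylsiloxy member, C8 bears two oxygen atoms, O6 and the oxygen of the group.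

For either member a barrier is the height above the separated molecules; the barriers are given in electronic energy, all of them at B3LYP-D3(BJ)/def2-SVP; one set of geometries, from the gas phase, serves both media; which barrier is the lower is said only for gaps over 1.0 kcal/mol. In the gas phase, the isobutyl member has a barrier of 22.4 kcal/mol and the trimethylsiloxy member one of 20.0 kcal/mol: the two lie 2.4 kcal/mol apart, and the trimethylsiloxy member has the lower barrier. For the isobutyl member the barrier in a conductor-like polarizable continuum model of toluene is 22.4 kcal/mol, for the trimethylsiloxy member it is 19.9 kcal/mol: the two lie 2.5 kcal/mol apart, and the trimethylsiloxy member has the lower barrier. The change from the gas phase to the conductor-like model of toluene moves the isobutyl member's barrier by 0.0 kcal/mol and the trimethylsiloxy member's by -0.1 kcal/mol: the gap (the trimethylsiloxy member's barrier less the isobutyl member's) goes from -2.4 kcal/mol to -2.5 kcal/mol and so moves by 0.1 kcal/mol. Taking the counted pairs of the class together, 214 pairs of 201 reactions, 0.2 kcal/mol is the median size of a barrier's move and 0.2 kcal/mol that of a gap's; eight of ten gaps move by 0.5 kcal/mol or less; of the 120 pairs whose gap is called in the gas phase, the order in the conductor-like model of toluene is the same in 114, the reverse in none and too close to call in 6; this pair is one of those counted. Turning to a further pair of the class, take the gap in the gas phase as the estimate of the gap in the conductor-like model of toluene, usually to within 0.5 kcal/mol; the barriers themselves move no further in this class: 0.2 kcal/mol in the median against 0.2 kcal/mol; these numbers leave aside how near the continuum model comes to the truth. This pair's gap moves by 0.1 kcal/mol, within the allowance of 0.5 kcal/mol; the order of the two holds, with the trimethylsiloxy member the lower in the gas phase as in the conductor-like model of toluene.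

How often such an estimate holds was counted on some computed cases of the class; for further cases it may hold less often.

On the same geometries the more reliable ωB97M-V/def2-TZVP gives gas-phase barriers of 27.8 kcal/mol for the isobutyl member and 27.0 kcal/mol for the trimethylsiloxy member. By those values the two barriers are too close to rank. In toluene, by the same solvent shifts as above, they become 27.8 kcal/mol for the isobutyl member and 26.9 kcal/mol for the trimethylsiloxy member, so there the two barriers are too close to rank.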